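`CCC(=O)[C:7](=[CH2:8])[CH2:6][O:1][C:5]#[N:9]`

N9-C8 has to be made and O1-C6 has to be broken in the reaction `CCC(=O)[C:7](=[CH2:8])[CH2:6][O:1][C:5]#[N:9]>>CCC(=O)[C:7]([CH2:8][N:9]=[C:5]=[O:1])=[CH2:6]`. The step drawn here, read from left to right, is a [3,3]-sigmatropic rearrangement of an allylic cyanate or thiocyanate to an isocyanate or isothiocyanate. The reactant is a ketone whose carbonyl carbon carries an ethyl group on one side and C7 on the other. C7 is an alkene carbon with two further partners: the terminal methylene carbon C8, joined to it by the double bond, and the methylene carbon C6, joined to it by a single bond. C6 carries O1, and O1 carries the cyano group, in which C5 is joined to N9 by a triple bond. The product is a ketone and an isocyanate in one molecule, with its isocyanate group on C8 through the new bond to N9. C6 is now the terminal methylene carbon of the alkene: C6-C7 rises to a double bond, and C7-C8 drops to a single bond. In the isocyanate group, C5 stands between N9 and O1 with a double bond to each: C5-O1 rises to a double bond, and N9-C5 is a double bond in place of the triple bond of the reactant. At the transition state, the reacting atoms form a ring of six atoms. Electronic energies in the gas phase are used throughout; the geometries come from B3LYP-D3(BJ)/def2-SVP and stay the same at both levels; a reaction energy is the difference between the reactant and the product, each at its lowest located minimum. From B3LYP-D3(BJ)/def2-SVP to ωB97M-V/def2-TZVP this step's reaction energy goes from -31.2 kcal/mol to -27.1 kcal/mol; the shift is +4.1 kcal/mol. In this class, with 378 steps counted, the shift has its median at +5.6 kcal/mol; +2.3 kcal/mol to +8.8 kcal/mol holds eight of ten; this step is among those counted and lies inside that span. Given a further step of the class, the estimate of the reaction energy at ωB97M-V/def2-TZVP is the value at B3LYP-D3(BJ)/def2-SVP plus 5.6 kcal/mol, give or take 3.3 kcal/mol (how far that span reaches from its median); what the margin covers is the shift's spread among the counted steps, not the error of either level. Applied to this step, the rule turns -31.2 kcal/mol into -25.6 kcal/mol (plus 5.6 kcal/mol); at ωB97M-V/def2-TZVP the calculation gives -27.1 kcal/mol; the two values lie 1.5 kcal/mol apart, inside the margin.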